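Which bonds have to be made and broken in `C[Si](C)(C)[C:8](/[CH:7]=[N:1]/C)=[N+:2]=[N-:3]>>C[Si](C)(C)[c:8]1[cH:7][n:1](C)[n:3][n:2]1`? Read the two sides atom by atom. On the left stands an open chain: C8 carries the trimethylsilyl group and the diazo unit of N2 and N3, and C7 links it to the imine nitrogen N1, which bears a methyl group. On the right, N1-N3 is a new bond, and it closes a ring of five atoms: C8, C7, N1, N3 and N2. N1-C7 and N2-C8 drop to single bonds, and C7-C8 gains double-bond character. The silyl and methyl groups stand on the same atoms on both sides. The step drawn here, read from left to right, is a ring closure of an alpha-diazoimine to a 1,2,3-triazole.

The drawing says what is connected to what, and nothing about cost. So two things have to be known. How high is the saddle point between the open chain and the ring? And how much does that height depend on the level used to evaluate it? The saddle point and the minima on both sides were optimised at B3LYP-D3(BJ)/def2-SVP, and each other level is a single point on those geometries. The level is B3LYP-D3(BJ)/def2-SVP in the gas phase and the energies are given in electronic energy, unless something else is named; a barrier is counted from the reactant at its lowest located minimum.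

Begin with the level that produced the geometries, where the calculation gives a 13.5 kcal/mol barrier in electronic energy above the reactant at its lowest located minimum at B3LYP-D3(BJ)/def2-SVP in the gas phase. What does the saddle point cost with another basis set on the same functional? Single points on these structures yield a 12.6 kcal/mol barrier in electronic energy above the reactant at its lowest located minimum at B3LYP-D3(BJ)/6-31G(d)//B3LYP-D3(BJ)/def2-SVP in the gas phase. And with a different functional and a different basis set at once? That single point comes to a 16.5 kcal/mol barrier in electronic energy above the reactant at its lowest located minimum at M06-2X/def2-TZVP//B3LYP-D3(BJ)/def2-SVP in the gas phase.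

What of the two ends of the step, the open chain and the ring? The geometry's own level assigns a -14.6 kcal/mol reaction energy in electronic energy between the separate, relaxed molecules of the two sides at B3LYP-D3(BJ)/def2-SVP in the gas phase. The second basis set brings a -15.5 kcal/mol reaction energy in electronic energy between the separate, relaxed molecules of the two sides at B3LYP-D3(BJ)/6-31G(d)//B3LYP-D3(BJ)/def2-SVP in the gas phase. The third level brings a -17.8 kcal/mol reaction energy in electronic energy between the separate, relaxed molecules of the two sides at M06-2X/def2-TZVP//B3LYP-D3(BJ)/def2-SVP in the gas phase.

A sceptic still wants each barrier set against the level of the geometry, one level at a time. Going from B3LYP-D3(BJ)/def2-SVP to B3LYP-D3(BJ)/6-31G(d)//B3LYP-D3(BJ)/def2-SVP, in electronic energy in the gas phase, moves the barrier, counted from the reactant at its lowest located minimum, by 0.9 kcal/mol, which counts as about the same. The same question remains for the third level. Going from B3LYP-D3(BJ)/def2-SVP to M06-2X/def2-TZVP//B3LYP-D3(BJ)/def2-SVP, in electronic energy in the gas phase, raises the barrier, counted from the reactant at its lowest located minimum, by 3.0 kcal/mol.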